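I start with the drawn reactant, `O=[N+]([O-])/[CH:3]=[CH:5]\[CH2:8][O:2][CH:4]=[CH2:9]`. A nitro group sits on C3. C3 is double-bonded to C5, and C5 carries the methylene C8. C8 is bonded to the oxygen O2. O2 is bonded to C4, and C4 is double-bonded to the terminal methylene C9. That is a vinyl ether joined through O2 to an allyl unit with a nitro group at its other end.

Now the product, `O=[N+]([O-])[C@H:3]([CH2:9][CH:4]=[O:2])[CH:5]=[CH2:8]`. C3 still bears the nitro group, and it has a new neighbour, C9. I write down the changes one by one. C9-C3 forms. O2-C8 breaks. C4-O2 rises to a double bond, which gives an aldehyde. C8-C5 rises to a double bond, which gives a vinyl group on C3. C9-C4 drops to a single bond. C5-C3 drops to a single bond. One bond forms, one bond breaks, and all of it happens in the same step.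

At the saddle point the reacting atoms form a ring of six atoms, and its shape is a chair.

I need an energy now, and a convention for it: the level is B3LYP-D3(BJ)/def2-SVP in the gas phase and the energies are given in electronic energy, unless something else is named; a barrier is counted from the reactant at its lowest located minimum. The saddle point and the minima on both sides were optimised at that level. Every other level is a single point on those geometries.

What does each of the other levels do to the barrier? How high does it stand at each of them? I take the shifts in turn, and the barriers after them.

I begin by leaving out the dispersion term and keeping the basis set: set against B3LYP-D3(BJ)/def2-SVP, B3LYP/def2-SVP//B3LYP-D3(BJ)/def2-SVP raises the barrier, counted from the reactant at its lowest located minimum, by 3.8 kcal/mol, both in electronic energy in the gas phase. I stay with that bare method and change the basis set: set against B3LYP-D3(BJ)/def2-SVP, B3LYP/6-31G(d)//B3LYP-D3(BJ)/def2-SVP raises the barrier, counted from the reactant at its lowest located minimum, by 2.2 kcal/mol, both in electronic energy in the gas phase. I put the dispersion term back: set against B3LYP-D3(BJ)/def2-SVP, B3LYP-D3(BJ)/6-31G(d)//B3LYP-D3(BJ)/def2-SVP lowers the barrier, counted from the reactant at its lowest located minimum, by 1.6 kcal/mol, both in electronic energy in the gas phase. Next comes the triple-zeta basis set: set against B3LYP-D3(BJ)/def2-SVP, B3LYP-D3(BJ)/def2-TZVP//B3LYP-D3(BJ)/def2-SVP moves the barrier, counted from the reactant at its lowest located minimum, by 0.3 kcal/mol, which counts as about the same, both in electronic energy in the gas phase. The remaining level is left: set against B3LYP-D3(BJ)/def2-SVP, ωB97M-V/def2-TZVP//B3LYP-D3(BJ)/def2-SVP raises the barrier, counted from the reactant at its lowest located minimum, by 5.7 kcal/mol, both in electronic energy in the gas phase.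

Now the barriers themselves, in the same order. The starting value, at the level of the geometry, is a barrier in electronic energy above the reactant at its lowest located minimum at B3LYP-D3(BJ)/def2-SVP in the gas phase that comes to 29.3 kcal/mol. The bare method on those geometries has a barrier in electronic energy above the reactant at its lowest located minimum at B3LYP/def2-SVP//B3LYP-D3(BJ)/def2-SVP in the gas phase that comes to 33.1 kcal/mol. With the other basis set I find a barrier in electronic energy above the reactant at its lowest located minimum at B3LYP/6-31G(d)//B3LYP-D3(BJ)/def2-SVP in the gas phase that comes to 31.5 kcal/mol. With the dispersion term back in, the calculation gives a barrier in electronic energy above the reactant at its lowest located minimum at B3LYP-D3(BJ)/6-31G(d)//B3LYP-D3(BJ)/def2-SVP in the gas phase that comes to 27.7 kcal/mol. The triple-zeta single points yield a barrier in electronic energy above the reactant at its lowest located minimum at B3LYP-D3(BJ)/def2-TZVP//B3LYP-D3(BJ)/def2-SVP in the gas phase that comes to 29.0 kcal/mol. The remaining level ends the row with a barrier in electronic energy above the reactant at its lowest located minimum at ωB97M-V/def2-TZVP//B3LYP-D3(BJ)/def2-SVP in the gas phase that comes to 35.0 kcal/mol.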